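The indolizine for today: `C[O:2][c:6]1ccc[cH:3][c:4]1-[c:5]1[c:8]2[cH:1]c(C#N)ccn2c(-c2ccccc2)[c:10]1-[c:11]1cccc[cH:9]1`. Start at the cyano group on the six-membered ring, step past the carbon holding H1 to the ring-fusion carbon C8, then cross into the five-membered ring at C5, where C4-C5 ties on the methoxyphenyl ring and serves as the moving part. The motion is the passage of two joined aromatic rings through one plane. Around C4-C5, C3 bears a hydrogen, C6 bears a methoxy group, C8 belongs to a fused ring and C10 bears an aryl ring. Energies and geometries were obtained with a neural network potential, OrbMol v2.

The forecaster saw the methoxyphenyl ring hemmed in by the phenyl on C10 and the peri hydrogen H1, and judged that the weak pull of conjugation towards flatness would lose, leaving the ring well out of the core plane. The phenyl on C10 was pictured as twisted too, in loose face-to-face contact with the moving ring, and that offset stacking plus some leftover conjugation seemed likely to hold the ring short of fully perpendicular. For the flat form, the forecaster imagined simultaneous clashes, the methoxy oxygen on C6 against H1 and H3 on C3 against the phenyl on C10, much like an ortho-substituted biaryl forced through its planar form. Several things seemed to soften this: the five-membered ring splayed its outer bonds wider than a six-membered ring would, the methoxy group could point its methyl away and present only its oxygen to H1, perhaps with a mild attraction, and the phenyl on C10 could turn its face to H3. The C4-C5 bond could also stretch while the rings bent. The strain left over pointed to a middling barrier, crossed quickly under ordinary conditions.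

Now the calculation. Barriers start from the first minimum, as gas-phase electronic energy. The path opens with a climb of 14.3 kcal/mol to the saddle point. The barrier rests on a single starting conformer. The guess of 12.0 kcal/mol for the barrier was 2.3 kcal/mol too low. The end lies 2.4 kcal/mol above the start. The far side then presents a barrier of 11.9 kcal/mol for the way back.

On to the geometry. The twist about C4-C5 moves from about 55° through 2° in the transition state to about 55°. On the twist at the start the forecaster said 65°, which is about 10° too wide. Which way round does the ring go? At the transition state C6 faces C8 and C3 faces C10. The torsion C6-C4-C5-C10 is 177° at the saddle. How tight do the edges get? On the edge where C6 faces C8, the closest contact at the transition state is O2···H1 at 1.93 Å. On the edge where C3 faces C10, the closest contact at the transition state is H3···C11 at 2.13 Å. How does the hinge give way? C4-C5 reads 1.50 Å at the transition state, against 1.47 Å in the form it leaves and 1.47 Å in the form it reaches. At the saddle point the angle C4-C5-C8 comes to 132°; it is 126° in the form it leaves and 127° in the form it reaches. The potential was built to copy ωB97M-V/def2-TZVPD. Last item for the notes: the group joined through C10-C11 turns as well. The passage with C6 facing C10 was not computed.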